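I begin with what is drawn: `CC/[CH:4]=[N+:7](/C)[O-:8].COC(=O)[CH:9]=[CH2:3]>>CC[C@H:4]1[N:7](C)[O:8][CH2:3][C@H:9]1C(=O)OC`. C4 carries an ethyl group and a hydrogen, and it is double-bonded to N7. N7 carries a methyl group and O8, with a formal positive charge on N7 and a formal negative charge on O8. In the alkene, C9 carries the ester group and C3 is a methylene end.

The step drawn here, read from left to right, is a 1,3-dipolar cycloaddition of a nitrone to an alkene.

I commit to the bonds. C4-C9 forms and O8-C3 forms. C4-N7 drops to a single bond, and so does C9-C3. The product ring has five atoms: C4, N7, O8, C3 and C9. The calculated transition state is exo, with the ester carbonyl group s-trans to the reacting C9-C3 double bond.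

The forecaster reasoned that two pi bonds would be traded for two sigma bonds, so the step should run strongly downhill. The forecaster assumed that the lost conjugation and the new saturated ring would cost little. The forecaster reasoned that the nitrone oxygen would prefer the ester-bearing carbon, but mistook the polarity, which in fact pairs this nucleophilic oxygen with the electrophilic methylene end, C3. On that mistaken premise, this path should work against the polarity, and it should be more demanding than the alternative regiochemistry. The ethyl group on C4 should add some resistance as C4 becomes tetrahedral.

Now I need a number. Here the level is ωB97M-V/def2-TZVP//B3LYP-D3(BJ)/def2-SVP in the gas phase, energies are told in electronic energy and a barrier is measured from the separated molecules, save where something else is named. I start from electronic energy and write down a barrier that comes to 10.1 kcal/mol above the separated molecules, in electronic energy at ωB97M-V/def2-TZVP//B3LYP-D3(BJ)/def2-SVP in the gas phase. On the height of this saddle point, the blind forecast of 17.5 kcal/mol for the barrier in electronic energy above the separated molecules at ωB97M-V/def2-TZVP//B3LYP-D3(BJ)/def2-SVP in the gas phase was 7.4 kcal/mol too high.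

Zero-point energy comes in, and I note a barrier that comes to 11.8 kcal/mol above the separated molecules, in electronic energy with zero-point energy at ωB97M-V/def2-TZVP//B3LYP-D3(BJ)/def2-SVP in the gas phase. Enthalpy is next, with a barrier that comes to 11.1 kcal/mol above the separated molecules, in enthalpy at ωB97M-V/def2-TZVP//B3LYP-D3(BJ)/def2-SVP in the gas phase. Then I reach free energy and write a barrier that comes to 25.1 kcal/mol above the separated molecules, in free energy (harmonic, 1 atm) at ωB97M-V/def2-TZVP//B3LYP-D3(BJ)/def2-SVP in the gas phase.

The standard state of a free energy for dissolved molecules is the fixed reference concentration at which each species is counted, in place of a fixed gas pressure. With that reference and the low-mode treatment, I write a barrier that comes to 23.7 kcal/mol above the separated molecules, in free energy (low modes after Grimme, 1 M) at ωB97M-V/def2-TZVP//B3LYP-D3(BJ)/def2-SVP in the gas phase.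

Now I keep the geometries and change the level. With the saddle point and the minima on both sides kept as optimised at B3LYP-D3(BJ)/def2-SVP, the barrier in electronic energy above the separated molecules in the gas phase comes to 5.1 kcal/mol at B3LYP-D3(BJ)/def2-SVP, 5.6 kcal/mol at M06-2X/6-31G(d), 8.2 kcal/mol at PBE0-D3(BJ)/def2-TZVP, 10.8 kcal/mol at ωB97X-D/6-311+G(d,p) and 10.1 kcal/mol at ωB97M-V/def2-TZVP. I take one level apart: set against B3LYP-D3(BJ)/def2-SVP, ωB97X-D/6-311+G(d,p)//B3LYP-D3(BJ)/def2-SVP raises the barrier, counted from the separated molecules, by 5.7 kcal/mol; both barriers are in electronic energy in the gas phase.

Solvent comes last. I start with acetonitrile: going from the gas phase to the SMD (solvation model based on density) continuum model of acetonitrile at B3LYP-D3(BJ)/def2-SVP, in electronic energy, raises the barrier, counted from the separated molecules, by 1.6 kcal/mol. I switch solvent, and going from the gas phase to the SMD (solvation model based on density) continuum model of toluene at B3LYP-D3(BJ)/def2-SVP, in electronic energy, raises the barrier, counted from the separated molecules, by 1.3 kcal/mol.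

Now I follow the step to its end. The path has a reaction energy of -24.4 kcal/mol between the minima at the two ends of the path, in electronic energy at ωB97M-V/def2-TZVP//B3LYP-D3(BJ)/def2-SVP in the gas phase. The step has a reaction energy of -30.9 kcal/mol between the separate, relaxed molecules of the two sides, in electronic energy at ωB97M-V/def2-TZVP//B3LYP-D3(BJ)/def2-SVP in the gas phase. The blind forecast of -30.0 kcal/mol for the reaction energy in electronic energy between the separate, relaxed molecules of the two sides at ωB97M-V/def2-TZVP//B3LYP-D3(BJ)/def2-SVP in the gas phase was 0.9 kcal/mol too high, which counts as a hit.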